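Exam question: in the step `C(OC(=O)[C@@H]([C:8](=O)[O-:7])N1C=CC(C=C1)C(=O)N/N=C/c1c(Cl)cccc1)C.c1([CH2:4][Br:9])ccc(cc1)F>>C(=N\NC(=O)C1C=CN(C=C1)[C@H]([C:8](=O)[O:7][CH2:4]c1ccc(cc1)F)C(=O)OCC)/c1ccccc1Cl.[Br-:9]`, which bonds change, what does the transition state look like, and how high is the barrier?

O7 is a carboxylate oxygen carrying the formal negative charge, and it is bonded to C8. C8 is double-bonded to a second oxygen and joined to a stereocentre that bears an ethyl ester group and a ring nitrogen. That nitrogen belongs to a six-membered ring, and the ring carbon opposite the nitrogen bears an acyl hydrazone chain ending in a chlorophenyl ring. On the other molecule, C4 is a methylene carbon with two hydrogens, bonded to Br9 and to a benzene ring with a fluorine para to that carbon. The step is a substitution of halide by a carboxylate. O7-C4 forms and C4-Br9 breaks; the product side carries an ester at C8 and a bromide ion.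

How long are the forming and breaking bonds at the transition state? The computed structure shows lengths of 2.05 Å for O7-C4 and 2.49 Å for C4-Br9 at the transition state. Those lengths stand beside C4-Br9 measuring 1.97 Å at the reactant end and an O7-C4 distance of 1.46 Å at the path's end.

How far has each bond changed there, and what of C8-O7, the other bond at O7? Here, GFN2-xTB yielded charges and Wiberg bond orders. The calculation gives a bond order of 0.28 for O7-C4 at the saddle point, a bond order of 0.50 for C4-Br9 and a bond order of 1.43 for C8-O7.

Which partner supplies charge to the other? In the calculation, the substrate has given up charge at the transition state, and the fluorobenzyl bromide has taken up charge at the transition state.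

How high is the step, then? For this, the scale is gas-phase free energy (298 K, 1 atm, low modes treated after Grimme), from the complex of both partners, where nothing else is named. The origin of both geometries and energies is OrbMol v2, a neural network potential. The calculation gives the step a 16.1 kcal/mol barrier. One starting conformer lies behind the barrier. The potential was trained to match ωB97M-V/def2-TZVPD.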